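`C/[N+:7]([O-:3])=[CH:9]/c1ccccc1F.FC(F)C[C:1]#[CH:6]`

Notes to self, this one is about what "the barrier" means. The ring in which the bonds change has five atoms: O3, N7 and C9 from one partner, C1 and C6 from the other. The step as drawn: `C/[N+:7]([O-:3])=[CH:9]/c1ccccc1F.FC(F)C[C:1]#[CH:6]>>C[N:7]1[O:3][CH:6]=[C:1](CC(F)F)[C@H:9]1c1ccccc1F`. As drawn, from left to right, this step is a 1,3-dipolar cycloaddition of a nitrone to an alkyne.

Reading the structures: O3 and C9 are the two ends of the three-atom unit, and C1 and C6 are the two carbons of the triple bond. C9 carries the fluorophenyl ring, N7 the methyl group, C1 the difluoroethyl chain, and C6 keeps its hydrogen. Two bonds must form, C9-C1 and O3-C6, and they close the ring. C9-N7 drops to a single bond and C1-C6 drops to a double bond. The plus on N7 and the minus on O3 are gone in the product, which is a neutral ring with one carbon-carbon double bond.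

Open questions for this one saddle point. How high is it? From which starting point is that height counted? What happens to the number when the geometries stay fixed and the energy method changes? Where does the step end?

Convention for these notes: here the level is ωB97M-V/def2-TZVP//B3LYP-D3(BJ)/def2-SVP in the gas phase, energies are told in electronic energy and a barrier is measured from the separated molecules, save where something else is named. On that footing the calculation gives a barrier of 14.7 kcal/mol at ωB97M-V/def2-TZVP//B3LYP-D3(BJ)/def2-SVP in the gas phase, in electronic energy, above the separated molecules.

The two partners also form a complex at the reactant end of the path, and that minimum is a starting point of its own. Counting from there, the saddle point has a barrier of 21.9 kcal/mol at ωB97M-V/def2-TZVP//B3LYP-D3(BJ)/def2-SVP in the gas phase, in electronic energy, above the complex of the two partners. Now the distance between the two starting points, taken on the level of the geometries. Counted from the complex of the two partners the barrier in electronic energy at B3LYP-D3(BJ)/def2-SVP in the gas phase is 10.4 kcal/mol higher than counted from the separated molecules. The depth of the complex is no sharp number here: in a double-zeta basis close partners borrow each other's basis functions, and that lowers both the complex and the transition state by a few kcal/mol against the separated molecules.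

Next, back to the separated molecules, and only the energy method changes. On the geometries optimised at B3LYP-D3(BJ)/def2-SVP, the saddle point's and those of the minima on both sides, the barrier in electronic energy above the separated molecules in the gas phase comes to 9.2 kcal/mol at B3LYP-D3(BJ)/def2-SVP, 14.5 kcal/mol at M06-2X/6-311+G(d,p), 14.3 kcal/mol at PBE0-D3(BJ)/def2-TZVP, 18.1 kcal/mol at ωB97X-D/def2-TZVP and 14.7 kcal/mol at ωB97M-V/def2-TZVP. Each method still has to be set against the level of the geometries, one at a time. Taking the Minnesota functional, from B3LYP-D3(BJ)/def2-SVP to M06-2X/6-311+G(d,p)//B3LYP-D3(BJ)/def2-SVP the barrier, counted from the separated molecules, rises by 5.3 kcal/mol; both barriers are in electronic energy in the gas phase. Next in line, from B3LYP-D3(BJ)/def2-SVP to PBE0-D3(BJ)/def2-TZVP//B3LYP-D3(BJ)/def2-SVP the barrier, counted from the separated molecules, rises by 5.1 kcal/mol; both barriers are in electronic energy in the gas phase. The last comparison in my notes: from B3LYP-D3(BJ)/def2-SVP to ωB97X-D/def2-TZVP//B3LYP-D3(BJ)/def2-SVP the barrier, counted from the separated molecules, rises by 8.9 kcal/mol; both barriers are in electronic energy in the gas phase.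

Where does the path lead? The step ends with a reaction energy of -35.0 kcal/mol at B3LYP-D3(BJ)/def2-SVP in the gas phase, in electronic energy, between the minima at the two ends of the path. The same step has a reaction energy of -40.3 kcal/mol at ωB97M-V/def2-TZVP//B3LYP-D3(BJ)/def2-SVP in the gas phase, in electronic energy, between the minima at the two ends of the path.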